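`FC(F)(F)[C:6]#[N+:8][O-:2].C[C:1](C)=[CH:4]C=O`

Student: When the nitrile oxide adds to the enal, what happens to the two new bonds along the way, and how high is the climb?

Tutor: Start with the ring of five atoms in which the bonds change: C1, C6, N8, O2 and C4. Three of them, C6, N8 and O2, come from `FC(F)(F)[C:6]#[N+:8][O-:2]`, where C6 carries the trifluoromethyl group and O2 carries the formal negative charge next to the positive N8. The other two, C1 and C4, are the alkene carbons of `C[C:1](C)=[CH:4]C=O`; C1 bears the two methyl groups and C4 bears the aldehyde group. In the product `C[C:1]1(C)[C:6](C(F)(F)F)=[N:8][O:2][C@H:4]1C=O` these five atoms make up a five-membered ring.

Now read off what has to happen. C6-C1 forms and O2-C4 forms. The triple bond drawn for C6-N8 becomes a double bond in the product, and C1-C4 drops to a single bond. The whole change is `FC(F)(F)[C:6]#[N+:8][O-:2].C[C:1](C)=[CH:4]C=O>>C[C:1]1(C)[C:6](C(F)(F)F)=[N:8][O:2][C@H:4]1C=O`.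

That leaves several questions open. Where do the atoms stand, and what is the energy, near the start of the stretch in which the bonds change? Where on that stretch does the transition state lie, and how high is it? Do the two new bonds change together or one after the other?

Two conventions are needed before we walk along the path. On energies, what follows is electronic energy at B3LYP-D3(BJ)/def2-SVP in the gas phase wherever nothing else is named, with each barrier counted from the complex of the two partners. On the bonds, charges are IAO charges and bond orders are Wiberg bond orders in the IAO basis.

Look at the two gaps that must close, the carbon-carbon one and the oxygen-carbon one, near the reactant end. The calculation finds that at 4% of the stretch of the path in which the bonds change the electronic energy at B3LYP-D3(BJ)/def2-SVP in the gas phase is 10.0 kcal/mol above the complex of the two partners, with C6-C1 at 2.49 Å (bond order 0.08), O2-C4 at 2.64 Å (0.04).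

The next thing to ask about is the top of the path. In the calculation, the transition state comes at 30% of the stretch of the path in which the bonds change. The height there comes out as a 15.0 kcal/mol barrier in electronic energy above the complex of the two partners at B3LYP-D3(BJ)/def2-SVP in the gas phase. On the same geometry, a second treatment of the energy gives an 18.6 kcal/mol barrier in electronic energy above the complex of the two partners at ωB97M-V/def2-TZVP//B3LYP-D3(BJ)/def2-SVP in the gas phase.

Go on past the top and look again at the same two contacts, each with its length and its bond order. The computed path shows that at 52% of the stretch of the path in which the bonds change the electronic energy at B3LYP-D3(BJ)/def2-SVP in the gas phase is 8.5 kcal/mol above the complex of the two partners, with C6-C1 at 1.87 Å (bond order 0.67), O2-C4 at 2.21 Å (0.40).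

Compare those values with the ones from the reactant end for yourself, bond by bond. What remains is your question about the sequence of the two new bonds. Is there an order between them? As for that, along the path C6-C1 changes before O2-C4.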